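Student: What happens in `CN(N)[C:3](O)=[O:6].C[CH2:8][CH2:9][OH:2]>>[O:2]=[CH2:9].CN(N)[C:3](O)([OH:6])[CH2:8]C`, and how high is the barrier of this step in two kinds of calculation?

Tutor: C8-C3 and H2-O6 have to be made, and C9-C8 and O2-H2 have to be broken. In this step, as in every member of its class, a carbon-carbon bond forms, a hydrogen-oxygen bond forms, a carbon-carbon bond breaks, a hydrogen-oxygen bond breaks, a carbon-oxygen single bond becomes a double bond and a carbon-oxygen double bond becomes a single bond; the members are steps that start from two molecules, all from a public data set and recomputed here. In the steps of one class the same bonds change and the same ones share an atom; the members have at most 10 non-hydrogen atoms.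

Take the two molecules in turn. `CN(N)[C:3](=[O:6])O` is a carbamic acid. Its carbon C3 bears the doubly bonded oxygen O6, a hydroxyl group and a nitrogen, and that nitrogen carries a methyl group and an amino group. `C[CH2:8][CH2:9][OH:2]` is propanol, an unbranched chain of three carbons. Its end carbon C9 bears two hydrogens and the hydroxyl oxygen O2, and O2 bears the hydrogen H2. The neighbouring carbon C8 is a methylene carbon with two hydrogens, joined on one side to C9 and on the other to the terminal methyl group.

The alcohol hands over two things to the acid: H2 passes from O2 to O6, and C8 passes from C9 to C3. At the saddle point the reacting atoms C3, O6, H2, O2, C9 and C8 form a ring of six atoms. C9-O2 rises to a double bond, and C3-O6 drops to a single bond. C9 and O2 leave as formaldehyde, `[CH2:9]=[O:2]`. The other product, `C[CH2:8][C:3](O)([OH:6])N(C)N`, has a new ethyl group on C3, and that carbon now bears two hydroxyl groups, one of them the new H2-O6 group.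

Gas phase, electronic energies, barriers from the separated molecules; the geometries come from B3LYP-D3(BJ)/def2-SVP. The barrier of this step: 77.0 kcal/mol at B3LYP-D3(BJ)/def2-SVP; 87.3 kcal/mol at ωB97M-V/def2-TZVP; the move, +10.3 kcal/mol. Its class, 119 steps computed alike, has a median of +9.9 kcal/mol for that change, with eight of ten from +7.4 kcal/mol to +12.7 kcal/mol: this step lies inside that span. With the median of the class added, the barrier at B3LYP-D3(BJ)/def2-SVP met the one at ωB97M-V/def2-TZVP within 2.8 kcal/mol in eight of ten or more of the counted steps; the same sum and allowance serve for a next step computed alike. This step's own barriers, 77.0 kcal/mol at B3LYP-D3(BJ)/def2-SVP and 87.3 kcal/mol at ωB97M-V/def2-TZVP, differ by 10.3 kcal/mol; the sum with the median, 86.9 kcal/mol, is 0.4 kcal/mol off, within the allowance. This step is itself among the 119 steps counted.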